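On seeing `COC(=O)[C:4]1=[C:2](c2ccco2)[C@@H:6]2O[C@H:7]1[CH:9]=[CH:8]2>>COC(=O)[c:4]1[c:2](-c2ccco2)[cH:6]o[cH:7]1.[CH:8]#[CH:9]`, the forecaster's thought went at once to the two-carbon bridge, which would leave the bicyclic frame as a molecule of its own. The reactant `COC(=O)[C:4]1=[C:2](c2ccco2)[C@H:6]2[CH:8]=[CH:9][C@@H:7]1O2` is a bicycle with C6 and C7 as its bridgeheads. Three links join these two atoms: the ring oxygen, the unit C8 and C9, and the unit C2 and C4. Each of the two carbon links holds a double bond. C2 bears the furyl group and C4 bears the ester group. Two bonds break, C6-C8 and C7-C9. On the right stand `COC(=O)[c:4]1[cH:7]o[cH:6][c:2]1-c1ccco1`, whose five-membered ring is made up of C2, C4, C6, C7 and the oxygen, and `[CH:8]#[CH:9]`, the alkyne built from C8 and C9.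

The step drawn here, read from left to right, is a retro-Diels-Alder loss of an alkyne from a 7-oxanorbornadiene to a furan.

The forecaster reasoned that the new furan ring would supply the driving force. It reasoned that the release of the alkyne would stand against that gain as a cost. The forecaster argued that the ester group on C4 and the furyl group on C2 would extend the conjugation of the forming ring. That extended conjugation should lower the barrier somewhat. The forecaster concluded with a single value for the barrier from these opposing terms. For the geometry, the forecaster pictured the two bonds lengthening in near step. It reasoned that the furyl group on C2 would be the better donor, so C6-C8 on that side should be slightly longer than C7-C9. Both lengths should lie past a normal single bond and short of a broken one. The forecaster pictured the transition state as central between the bicyclic reactant and the separated fragments.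

The calculation starts from C6-C8 measuring 1.55 Å at the reactant end of the path and C7-C9 measuring 1.55 Å. The saddle point on the way to the products has a single imaginary frequency of 560i cm-1. On the furyl side of the frame the optimised structure has C6-C8 measuring 2.19 Å at the transition state. The forecast of 2.20 Å for C6-C8 came out 0.01 Å too long, which counts as a hit. On the ester side stands C7-C9 measuring 2.15 Å. The forecast of 2.14 Å for C7-C9 came out 0.01 Å too short, which counts as a hit. Side by side, C6-C8 at the transition state, 2.19 Å, is longer than C7-C9, 2.15 Å. Both bonds share the motion at the saddle point: C6-C8 makes up 48% of the stretching of the two breaking bonds in the imaginary mode, and C7-C9 makes up 52% of the stretching of the two breaking bonds in the imaginary mode.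

The next question is how much bonding remains in each. For that, charges are IAO charges and bond orders are Wiberg bond orders in the IAO basis, at B3LYP-D3(BJ)/def2-SVP. The two breaking bonds stand at C6-C8 with a bond order of 0.37 at the transition state and C7-C9 with a bond order of 0.38. Inside the five-membered ring the calculation shows C6-C2 with a bond order of 1.27, C4-C7 with a bond order of 1.27 and C2-C4 with a bond order of 1.37. The departing two-carbon unit has C9-C8 with a bond order of 2.50. Along the path, the charges lead from C9 with a charge of -0.15 e at the reactant end of the path to C9 with a charge of -0.22 e at the transition state. Its partner in the unit leads from C8 with a charge of -0.16 e at the reactant end of the path to C8 with a charge of -0.21 e at the transition state. On the scale of the whole change, C6-C8 has covered 62% of the way to its product bond order, and C7-C9 has covered 61% of the way to its product bond order. The two breaking bonds have made 61% of their change in bond order on average. The blind forecast that the transition state would be central does not hold: the transition state is late. As for the timing of the two bonds, at the transition state, C6-C8 and C7-C9 are about equally far along. Along the path C6-C8 and C7-C9 change together, and the path runs in one stage.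

What remains is the energy of the step. Energies are given in electronic energy at ωB97M-V/def2-TZVP//B3LYP-D3(BJ)/def2-SVP in the gas phase, unless something else is named, and a barrier is counted from the reactant at its lowest located minimum. The two sides of the reaction are separated by a reaction energy in electronic energy between the separate, relaxed molecules of the two sides at ωB97M-V/def2-TZVP//B3LYP-D3(BJ)/def2-SVP in the gas phase that comes to 20.4 kcal/mol. The climb to the saddle point comes out as a barrier in electronic energy above the reactant at its lowest located minimum at ωB97M-V/def2-TZVP//B3LYP-D3(BJ)/def2-SVP in the gas phase that comes to 43.7 kcal/mol. The blind forecast of 33.0 kcal/mol for the barrier in electronic energy above the reactant at its lowest located minimum at ωB97M-V/def2-TZVP//B3LYP-D3(BJ)/def2-SVP in the gas phase came out 10.7 kcal/mol too low.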